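The bonds to make in `O=C[C:6]([CH:2]=[CH2:5])=[CH2:8].c1ccc([CH:7]=[S:3])cc1>>O=C[C:6]1=[CH:2][CH2:5][S:3][C@@H:7](c2ccccc2)[CH2:8]1` are C8-C7 and C5-S3. The same two are made in `CO[C:6]([CH:2]=[CH2:5])=[CH2:8].c1ccc([CH:7]=[S:3])cc1>>CO[C:6]1=[CH:2][CH2:5][S:3][C@@H:7](c2ccccc2)[CH2:8]1`. To get there, C7-S3 drops to a single bond, C8-C6 drops to a single bond, C2-C5 drops to a single bond, and C6-C2 rises to a double bond.

The two reactions differ in one group only. The formyl member carries a formyl group on C6, and the methoxy member carries a methoxy group there. C6 is in neither new bond, but it is bonded to C8, one end of C8-C7. What does swapping that group do to the barrier? And what happens at the transition state, both to the new bond next to the group and to the other one?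

The setting, unless another is named: electronic energy, ωB97M-V/def2-TZVP//B3LYP-D3(BJ)/def2-SVP, the gas phase, with a barrier measured from the separated molecules. The members are compared by their exo transition states, and the endo ones are left out. By the calculation, from the formyl member to the methoxy member the barrier in electronic energy above the separated molecules at ωB97M-V/def2-TZVP//B3LYP-D3(BJ)/def2-SVP in the gas phase goes up by 3.0 kcal/mol, from 8.2 kcal/mol to 11.2 kcal/mol.

Now the transition states, one bond at a time. Start with the bond next to the group, C8-C7. In the optimised structures, C8-C7 at the transition state of the formyl member, 2.35 Å, is longer than that bond at the transition state of the methoxy member, 2.24 Å. Then comes C5-S3. C5 sits two bonds from C6, and S3 comes from the other molecule. For this bond, C5-S3 at the transition state of the formyl member, 2.43 Å, is shorter than that bond at the transition state of the methoxy member, 2.47 Å.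

Distances are one measure, so how far have the bonds come by bond order? By bond order is meant the Wiberg bond order in the IAO basis, at B3LYP-D3(BJ)/def2-SVP. On that count, the mean share of their change in bond order that the two forming bonds have made at the transition state of the formyl member, 35%, and that at the transition state of the methoxy member, 36%, are about the same. How evenly do the two bonds develop? The synchronicity at the transition state of the formyl member, 0.87, is smaller than that at the transition state of the methoxy member, 0.98, and C8-C7 and C5-S3 are about equally far along at the transition state of the methoxy member. Where do these saddle points stand on the path? The transition state is early in both members.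

Where does the step end? Each product is a six-membered ring holding S3, with C6-C2 as its double bond. In the calculation, the reaction energy in electronic energy between the separate, relaxed molecules of the two sides at ωB97M-V/def2-TZVP//B3LYP-D3(BJ)/def2-SVP in the gas phase for the formyl member, -44.0 kcal/mol, is lower than that for the methoxy member, -39.9 kcal/mol. The method used for the geometries gives its own pair of barriers: the barrier in electronic energy above the separated molecules at B3LYP-D3(BJ)/def2-SVP in the gas phase for the methoxy member, 5.3 kcal/mol, is higher than that for the formyl member, 2.7 kcal/mol.

And the C8-C7 distance at the transition state, how does it go with the barrier in this pair?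

In this pair the lower barrier in electronic energy above the separated molecules at ωB97M-V/def2-TZVP//B3LYP-D3(BJ)/def2-SVP in the gas phase goes with the longer C8-C7 distance at the transition state.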